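Question: for the step `[H]/N=C(\O[CH:6]=O)[CH:3]=[O:4]>>[H]/N=C1\O[C:6](=O)[O:4][CH2:3]1`, which bonds change, what does the transition state look like, and how high is the barrier?

Read the reactant `[H]/N=C(/[CH:3]=[O:4])O[CH:6]=O` as drawn. One imine carbon carries two groups: an aldehyde group, made of C3 and O4, and an oxygen that bears a formyl group, made of C6, its carbonyl oxygen and H6. In the product `[H]/N=C1/[CH2:3][O:4][C:6](=O)O1` a five-membered ring has closed, with C3 as a methylene carbon and C6 bound to three oxygens. Two bonds form, C3-H6 and C6-O4. One bond, C6-H6, breaks. The carbonyl bond C3-O4 drops to a single bond. The four reacting atoms C6, H6, C3 and O4 make up a four-membered ring at the transition state.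

The forecaster pictured H6 leaving C6 as a hydride for C3 while O4 closes onto C6. It reasoned that a four-centre hydride shift is geometrically awkward and should therefore be costly. The forecaster argued that the neighbouring imine carbon makes C3 a good hydride acceptor, and that the oxygen on C6 loosens the bond to H6. It expected a product with strong new bonds to pull the barrier down. The forecaster thought that the hydrogen would sit roughly between the two carbons, and that the new carbon-oxygen bond would be the less developed of the two at C6.

The data set of Grambow, Pattanaik and Green gives the saddle point and the energies at B97-D3/def2-mSVP: electronic energies in the gas phase, each side as the set optimised it. Ours, at B3LYP-D3(BJ)/def2-SVP on the set's geometries, are the bond orders (Wiberg, IAO basis), the IAO charges and any energy named at that level. The set checked that the motion of the imaginary mode fits the bonds that change, and it reports no path followed down from the saddle point.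

The geometry of the four-membered ring comes next: the calculation gives lengths of 1.40 Å for C3-H6 and 1.98 Å for C6-O4 and 1.54 Å for C6-H6 at the transition state. For reference, the calculation gives C6-H6 measuring 1.10 Å in the reactant and C6-O4 measuring 1.36 Å in the product. On the breaking bond: the blind forecast of 1.35 Å for C6-H6 at the transition state is 0.19 Å shorter than the calculated value. On the ring-closing bond: the forecast of 1.90 Å for C6-O4 is 0.08 Å shorter than the calculated value and counts as a hit.

How far has each bond come? By the bond orders, C6-H6 has made 65% of its change in bond order, and C6-O4 has made 36% of its change in bond order. For the new bond to hydrogen, C3-H6 has made 52% of its change in bond order. On the two bonds at C6: the blind forecast that C6-H6 would be further along than C6-O4 at the transition state holds: at the transition state, C6-H6 is further along than C6-O4. As to the position of the saddle point, the transition state is central.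

Does H6 carry the charge of a hydride? The calculation gives a charge of 0.13 e on H6 in the reactant and a charge of 0.02 e on H6 at the transition state.

Now the energies. The calculation gives a barrier of 69.4 kcal/mol above the reactant. On this height: the blind forecast of 38.0 kcal/mol for the barrier lies 31.4 kcal/mol under the calculated value. The two sides compare through a reaction energy that comes to -20.6 kcal/mol. For the back reaction the calculation gives a reverse barrier above the product that comes to 90.0 kcal/mol.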